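What has to happen to the bonds in `Fc1ccc(-c2ccc([C:1]3=[CH:7][C:10](=[O:5])[C:9](=[O:4])[O:6]3)cc2)cc1>>Fc1ccc(-c2ccc([C:1]([CH:7]=[C:10]=[O:5])=[O:6])cc2)cc1.[C-:9]#[O+:4]`, and what does the calculation say of its barrier?

Start with the bonds that have to be broken: O6-C9 and C9-C10. No bond forms between atoms that start unbonded; the other changes are changes of bond order. The step drawn here, read from left to right, is a loss of carbon monoxide from a furan-2,3-dione to an alpha-oxoketene.

Take the reactant's ring atom by atom. It has five members, C1, C7, C10, C9 and O6, and it is closed through O6, which is joined to C1 and to C9. C1 carries the one substituent on the ring, a biphenyl group with fluorine at the para position of its outer ring. C7 bears a single hydrogen and is double-bonded to C1. C10 and C9 stand side by side as two carbonyl carbons, C10 with O5 and C9 with O4. C9 is held in the ring by exactly the two bonds named above, and those are the bonds that break.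

The ring is then open, and the remaining atoms form a chain. O6 stays on C1 alone, and O6-C1 rises to a double bond. C7-C1 drops to a single bond, and C1 now bears the biphenyl group, O6 and C7. C10-C7 rises to a double bond, which leaves C10 as the central carbon of the ketene unit, still bearing O5, and C7 still bearing its hydrogen. C9 and O4 depart as a separate molecule: C9-O4 rises to a triple bond, drawn with a formal negative charge on C9 and a formal positive charge on O4.

Both barriers are electronic energies in the gas phase, counted from the reactant at its lowest located minimum, on geometries from B3LYP-D3(BJ)/def2-SVP. This step's barrier is 28.9 kcal/mol at B3LYP/def2-SVP and 28.7 kcal/mol at B3LYP-D3(BJ)/def2-SVP: it moves by -0.2 kcal/mol. Its class, 219 steps computed alike, has a median of -0.5 kcal/mol for that change, with eight of ten from -1.0 kcal/mol to -0.2 kcal/mol: this step lies at the upper edge of that span. The class's median move, -0.5 kcal/mol, is small: what counts on a next step of this class computed alike is the allowance: the barrier at B3LYP/def2-SVP with the median added came within 0.5 kcal/mol of the barrier at B3LYP-D3(BJ)/def2-SVP in eight of ten or more of these steps. For this step too the sum came within the allowance: 28.4 kcal/mol, 0.3 kcal/mol from its barrier at B3LYP-D3(BJ)/def2-SVP.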